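How high is the barrier for this step? I turn to the drawing.

`[Pd+:3]([c:5]1cc(Nc2ncnc3cnc(NC(=O)C=C)cc23)ccc1F)(<-[P:2](C)(C(C)(C)C)C(C)(C)C)<-[OH:4][B-:6]1([c:1]2ccc(F)cc2)OCCO1>>[Pd:3]([c:5]1cc(Nc2ncnc3cnc(NC(=O)C=C)cc23)ccc1F)(<-[P:2](C)(C(C)(C)C)C(C)(C)C)([c:1]1ccc(F)cc1)<-[OH:4][B:6]1OCCO1`

I read palladium first. Pd3 carries a plus charge and holds an aryl carbon, C5, along with the phosphorus P2 and the oxygen O4. The arrows from P2 and O4 tell me that both give their electrons to the metal. P2 belongs to di-tert-butylmethylphosphine. The aryl ring on C5 has a fluorine beside C5. Further round that ring, an amine nitrogen links it to a fused pair of aromatic rings that contain nitrogen. These rings carry an acrylamide at their far end. The bonds of that whole arm read the same on both sides of the step.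

Now I read boron. B6 carries the minus charge. It holds O4, the oxygens of an ethylene glycol ring, and C1 of a para-fluorophenyl group. O4 keeps its hydrogen and is bonded to B6 while it gives its electrons to Pd3. It is a hydroxy bridge between the metal and boron.

Which group moves? C1 leaves B6 for Pd3. What happens here is a transmetalation from a bound boronate. In the end drawing the charges are gone, the glycol ring is whole, and O4 still sits between Pd3 and B6.

The drawing gives me the ends and leaves the path open. How far has C1 travelled at the top? At the outset Pd3-C1 is 2.35 Å, at the top 2.14 Å, at the finish 2.04 Å. C1-B6 goes from 1.64 Å at the outset to 2.00 Å at the top. How are the groups arranged around the metal? Around Pd3, C1 faces P2 and O4 faces C5 at the top. The angle C5-Pd3-O4 is 172° at the outset, 169° at the top and 172° at the finish. Does the other aryl carbon stay put? At the outset Pd3-C5 is 1.98 Å, at the top 1.98 Å, at the finish 1.97 Å. And what becomes of the bridge? Pd3-O4 goes from 2.13 Å at the outset to 2.17 Å at the top. At the top B6-O4 comes to 1.46 Å; it is 1.56 Å at the outset and 1.39 Å at the finish.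

I come to the energies. Only this step of the coupling was computed, starting from the bound boronate. Energies are electronic, for the gas phase, and a barrier counts from the starting minimum. In place of DFT stands OrbMol v2, a neural network potential whose teacher was ωB97M-V/def2-TZVPD; only one starting conformer was followed. The answer to my opening question is a climb of 11.7 kcal/mol to the saddle point. Which end lies lower? The two minima lie 0.3 kcal/mol apart, too little to call one the lower.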